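`CC(C)(C)[N:1]=[N+:5]=[N-:8].COC[CH:2]=[CH2:9]`

A tert-butyl group sits on N1 of the azide `CC(C)(C)[N:1]=[N+:5]=[N-:8]`, and a methoxymethyl group sits on C2 of the alkene `COC[CH:2]=[CH2:9]`, whose other alkene carbon, C9, is an unsubstituted methylene end. The azide chain runs N1, N5, N8, with a formal positive charge on N5 and a formal negative charge on N8; N8 carries no substituent. The product is `COC[C@H:2]1[N:1](C(C)(C)C)[N:5]=[N:8][CH2:9]1`. The step drawn here, read from left to right, is a 1,3-dipolar cycloaddition of an azide to an alkene. Two bonds form: N1-C2 joins the substituted nitrogen of the azide to the substituted alkene carbon, and N8-C9 joins the unsubstituted nitrogen end to the methylene end. N1-N5 drops to a single bond, and C2-C9 drops to a single bond. The product is a neutral ring of five atoms, running N1, N5, N8, C9, C2 and back to N1. In this ring N1 bears the tert-butyl group as its third substituent. C2 bears a hydrogen, the methoxymethyl group, N1 and C9, and it is drawn as a stereocentre with a defined configuration. The geometries come from B3LYP-D3(BJ)/def2-SVP and stay the same at both levels; reaction energies are differences between the separate, relaxed molecules of the two sides; the comparison is of electronic energies in the gas phase. At B3LYP/def2-SVP this step's reaction energy is -19.7 kcal/mol; at B3LYP-D3(BJ)/def2-SVP it is -28.1 kcal/mol: the reaction energy shifts by -8.4 kcal/mol. In this class, with 636 steps counted, the shift has a median of -7.5 kcal/mol, eight of ten from -9.2 kcal/mol to -6.0 kcal/mol; among those counted, this step lies inside that span. As to a further step of the class, take 7.5 kcal/mol off the value at B3LYP/def2-SVP, and the result estimates its reaction energy at B3LYP-D3(BJ)/def2-SVP, allowing 1.7 kcal/mol (how far the span above reaches from its median); such a margin covers the move from one level to the other and says nothing of the error left at the second. This step by the rule: -19.7 kcal/mol less 7.5 kcal/mol comes to -27.2 kcal/mol, against -28.1 kcal/mol at B3LYP-D3(BJ)/def2-SVP; 0.9 kcal/mol apart, inside the margin.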